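Student: How high is the barrier when `CCC1(C)N=N1` sheds ethylene, and what does the transition state look like?

Tutor: Let us begin with somebody who saw only the drawn structures. The forecaster thought of a fragmentation in which everything would happen in a single pass. The forecaster reasoned that the three-membered ring left behind should be a poor place to end up, and that the step should therefore cost a great deal of electronic energy. To the forecaster the departure of a small molecule would do nothing for that kind of energy. From there it reasoned that a costly outcome should push the saddle point toward the product side. The forecaster pictured the link between the ring carbon and the ethyl group as strongly stretched, and it expected the hydrogen to be past the midpoint of its journey from carbon to nitrogen. For the barrier, the forecaster assumed an ordinary value for this type of fragmentation and thought that a penalty for the unfavourable product should be added on top.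

Now read the structures yourself before any number comes in. The whole step is `C[C:6]1([CH2:8][CH3:9])[N:2]=[N:1]1>>C[C:6]1=[N:2][NH:1]1.[CH2:9]=[CH2:8]`. The ring carbon C6 carries a methyl group and an ethyl group, and it is bonded to both nitrogens. H9 sits on the terminal carbon C9 of the ethyl group. In the step N1-H9 forms, C9-H9 breaks, and C6-C8 breaks. C8-C9 rises to a double bond, which releases `[CH2:9]=[CH2:8]`. C6-N2 rises to a double bond and N2-N1 drops to a single bond, which leaves `C[C:6]1=[N:2][NH:1]1`. The reacting atoms N1, H9, C9, C8 and C6 close a ring of five atoms at the transition state.

What does the geometry look like there? Start from the reactant, where the calculation gives C9-H9 at 1.10 Å at the reactant end of the path and C6-C8 at 1.51 Å. At the saddle point the calculation finds lengths of 1.10 Å for N1-H9 and 1.75 Å for C9-H9 and 2.02 Å for C6-C8 at the transition state. For the new bond to nitrogen the endpoint of the path offers a yardstick, namely N1-H9 at 1.03 Å at the product end of the path.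

Lengths are one way of asking how far each bond has gone, and bond orders are another. A word on definitions: bond orders are Wiberg bond orders in the IAO basis and charges are IAO charges, at B3LYP-D3(BJ)/def2-SVP. By that measure, N1-H9 has made 84% of its change in bond order at the transition state, and C9-H9 has made 84% of its change in bond order. For the carbon-carbon bond the calculation says that C6-C8 has made 57% of its change in bond order. Over the set, on average the three forming and breaking bonds stand at 75% of their change in bond order. As for the course of the path, along the path the bonds change in one stage. The motion across the saddle point belongs to a single imaginary frequency of 595i cm-1.

Only now does the question of height arise, and it needs a convention: the level is ωB97M-V/def2-TZVP//B3LYP-D3(BJ)/def2-SVP in the gas phase and the energies are given in electronic energy, unless something else is named; a barrier is counted from the minimum at the reactant end of the path. The calculation gives a reaction energy of 43.6 kcal/mol in electronic energy between the minima at the two ends of the path at ωB97M-V/def2-TZVP//B3LYP-D3(BJ)/def2-SVP in the gas phase. For the climb itself, the same saddle point gives a barrier in electronic energy above the minimum at the reactant end of the path in the gas phase of 67.0 kcal/mol at B3LYP-D3(BJ)/def2-SVP, 71.9 kcal/mol at M06-2X/def2-TZVP and 73.3 kcal/mol at ωB97M-V/def2-TZVP.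

With that in hand we can go through the guesses one at a time. On the place of the saddle point along the path: the blind forecast that the transition state would be late holds: the saddle point is late. On the bond to the ethyl group: the blind forecast of 2.15 Å for C6-C8 at the transition state came out 0.13 Å too long, which counts as a hit. On the bond from which the hydrogen departs: the forecast of 1.42 Å for C9-H9 came out 0.33 Å too short. On the height: the blind forecast of 57.0 kcal/mol for the barrier in electronic energy above the minimum at the reactant end of the path at ωB97M-V/def2-TZVP//B3LYP-D3(BJ)/def2-SVP in the gas phase came out 16.3 kcal/mol too low.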